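`N#[C:8][C:5](=O)[N:4](N)[C:3]#N`

At the saddle point a ring of four reacting atoms, C3, N4, C5 and C8, carries the bond changes of `N#[C:8][C:5](=O)[N:4](N)[C:3]#N>>N#[C:8][C:3]#N.N[N:4]=[C:5]=O`. Sorted by what happens to the bonds, this step stands with steps that start from one molecule, from two public data sets, recomputed at one level, in which likewise a carbon-carbon bond forms, a carbon-carbon bond breaks, a carbon-nitrogen bond breaks and a carbon-nitrogen single bond becomes a double bond. Of a structure only the changing bonds, and which of them have an atom in common, decide on membership; 10 non-hydrogen atoms is the largest member's size. The reactant `N#[C:8][C:5](=O)[N:4](N)[C:3]#N` is one open-chain molecule built around N4, a nitrogen with three substituents: an amino group, the cyano group whose carbon is C3, and the carbonyl carbon C5. C5 bears a doubly bonded oxygen and, as its third substituent, C8, the carbon of another cyano group. Each of C3 and C8 is triply bonded to a terminal nitrogen. In the reactant C3 and C8 share no bond, and N4 and C5 lie between them along the chain. C3-C8 is the new bond, joining the two cyano carbons. C5-C8 breaks, and N4-C3 breaks in the same step. N4-C5 rises to a double bond. One product, `N#[C:8][C:3]#N`, is cyanogen, with its two cyano groups joined through C3-C8. The other, `N[N:4]=[C:5]=O`, is an isocyanate: C5 now bears two double bonds, one to N4 and one to oxygen, and N4 bears the amino group and C5 alone. Both barriers count from the minimum at the reactant end of the path, at B3LYP-D3(BJ)/def2-SVP in the gas phase, with geometries and harmonic frequencies of that level; in this class one molecule passes through the saddle point. To the electronic barrier is added the change in zero-point energy, the energy that a molecule's vibrations keep even at absolute zero. For this step the calculation gives 65.1 kcal/mol in electronic energy and 62.8 kcal/mol with zero-point energy: its correction is -2.3 kcal/mol. Four in five of 151 counted steps of the class show a correction from -4.2 kcal/mol to -2.4 kcal/mol, median -3.2 kcal/mol; this step's correction lies over that range. An estimate for a further step of the class: its electronic barrier with 3.2 kcal/mol taken off, give or take 1.0 kcal/mol; at least four counted steps in five bear that out. Here: 65.1 kcal/mol less 3.2 kcal/mol leaves 61.9 kcal/mol, against 62.8 kcal/mol computed: 0.9 kcal/mol apart, inside the margin; the margin is the longer of that range's two sides from the median, so a step beyond the end nearer the median can still lie inside it.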